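Both paths in this case start from the same two molecules, the diazo compound `COC(=O)C=[N+]=[N-]` and the alkyne `CC#CC(C)C`, and both end in a ring of five atoms. With the reacting atoms labelled, the partners read `COC(=O)[CH:2]=[N+:9]=[N-:1]` and `CC(C)[C:6]#[C:8]C`. C2 carries the ester group and a hydrogen, and it is joined to N9, which is joined in turn to the terminal N1. The triple bond joins C6, which bears the isopropyl group, to C8, which bears the methyl group. On either path, C2 and N1 each take on one new bond to an alkyne carbon, C2-N9 drops to a single bond, and C6-C8 appears as a double bond in the ring. Nothing is lost from either partner: every atom of both molecules is found in the ring product, and C2 remains a ring carbon that holds its hydrogen and the ester group.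

The paths part over the pairing of the ends. The two alkyne carbons carry different groups, so two distinct ring products can be drawn. Path 2 is drawn as `COC(=O)[CH:2]=[N+:9]=[N-:1].CC(C)[C:6]#[C:8]C>>COC(=O)[C@H:2]1[N:9]=[N:1][C:8](C)=[C:6]1C(C)C`. Here C2-C6 forms and N1-C8 forms, giving `COC(=O)[C@H:2]1[N:9]=[N:1][C:8](C)=[C:6]1C(C)C`, with the isopropyl group on the ring carbon bonded to C2 and the methyl group on the ring carbon bonded to N1. Path 1 is drawn as `COC(=O)[CH:2]=[N+:9]=[N-:1].CC(C)[C:6]#[C:8]C>>COC(=O)[C@@H:2]1[N:9]=[N:1][C:6](C(C)C)=[C:8]1C`. Here C2-C8 forms and N1-C6 forms, giving `COC(=O)[C@@H:2]1[N:9]=[N:1][C:6](C(C)C)=[C:8]1C`, with the methyl group on the ring carbon bonded to C2 and the isopropyl group on the ring carbon bonded to N1.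

For all that is said below on bonds and atoms, the charges are IAO charges and the bond orders are of Wiberg's kind, in the IAO basis, at B3LYP-D3(BJ)/def2-SVP. Three questions stand open. How far have the new bonds come at each transition state? How high is each barrier? And what, if anything, sets the two transition states apart?

In each transition state the reacting atoms form a ring of five atoms, and the carbonyl group on C2 is s-trans. For the pairing of C2 with C6, the optimised structure has C2-C6 at 2.28 Å and N1-C8 at 2.22 Å at the transition state of path 2. For the pairing of C2 with C8, the saddle point shows C2-C8 at 2.29 Å and N1-C6 at 2.20 Å at the transition state of path 1.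

The discussion now turns from distances to energies, and unless the sentence names something else, read every energy as electronic energy at ωB97M-V/def2-TZVP on geometries from B3LYP-D3(BJ)/def2-SVP in the gas phase and every barrier as measured from the separated molecules. Set side by side, the barrier in electronic energy above the separated molecules at ωB97M-V/def2-TZVP//B3LYP-D3(BJ)/def2-SVP in the gas phase on path 1, 20.9 kcal/mol, and that on path 2, 21.0 kcal/mol, are about the same. Put as a gap, the barrier in electronic energy above the separated molecules at ωB97M-V/def2-TZVP//B3LYP-D3(BJ)/def2-SVP in the gas phase of path 2 and that of path 1 lie 0.1 kcal/mol apart, which counts as about the same. On the choice between the two pairings, path 1 and path 2 lie too close to name a winner.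

What can be said of the two transition states themselves? For the pairing of C2 with C8, the two new bonds can be compared directly: at the transition state of path 1, C2-C8 and N1-C6 are about equally far along. Where along the way do the saddle points stand? The transition state is early in both paths. Turning to the two termini of the three-atom unit, the two paths are about the same in the charge on C2 and the charge on N1, all at the transition state.

The alkyne carbons are the atoms that exchange partners between the paths, and the next question is what they carry. The calculation places -0.06 e on C8 at the transition state of path 1 and -0.07 e on C6. Across the fork stand -0.07 e on C6 at the transition state of path 2 and -0.07 e on C8.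

Beyond the saddle points lie the two ring products, and for these the reaction energy in electronic energy between the separate, relaxed molecules of the two sides at ωB97M-V/def2-TZVP//B3LYP-D3(BJ)/def2-SVP in the gas phase on path 1, -48.7 kcal/mol, and that on path 2, -48.7 kcal/mol, are about the same. One further pair of barriers comes from the method that supplied the geometries, and the reader can set it beside the pair given above: the barrier in electronic energy above the separated molecules at B3LYP-D3(BJ)/def2-SVP in the gas phase on path 1, 16.5 kcal/mol, and that on path 2, 16.5 kcal/mol, are about the same.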